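What barrier and what transition state belong to the step `C[C:7](C)=[C:2](O)/[CH:8]=[C:1](\C)O>>C[C:7]1(C)[C:2](O)=[CH:8][C@:1]1(C)O`?

The forecaster could see the two structures, the bonds that change, the level and the medium. It could see no number of the calculation.

The drawing itself fixes the atoms. The chain runs C7, C2, C8, C1. C7 carries two methyl groups, C2 carries a hydroxyl group, and C1 carries a methyl group and a hydroxyl group. C1-C7 is the new bond and closes a four-membered ring. C2-C7 drops to a single bond, C1-C8 drops to a single bond, and C2-C8 rises to a double bond.

The forecaster reasoned that this was the thermal closure of a diene to a cyclobutene. It reasoned that the small ring and the lost conjugation would cost more than the new sigma bond returned. It expected a late transition state from this cost, with the forming bond already rather short and the ring almost assembled. The forecaster argued that the new bond joined two fully substituted carbons, which should raise the product and the late transition state. It thought that the substituents would press against each other in the reactant's diene. Such a destabilised start should lower the barrier somewhat. The forecaster concluded that these two effects would fix the barrier. It concluded that C1-C7 would be rather short at a late transition state.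

Energies come next, and barriers are counted from the minimum at the reactant end of the path; unless something else is named they are given in electronic energy, in the gas phase, at M06-2X/def2-TZVP//B3LYP-D3(BJ)/def2-SVP. The climb to the transition state comes out as a barrier of 39.9 kcal/mol in electronic energy above the minimum at the reactant end of the path at M06-2X/def2-TZVP//B3LYP-D3(BJ)/def2-SVP in the gas phase. The blind forecast of 40.0 kcal/mol for the barrier in electronic energy above the minimum at the reactant end of the path at M06-2X/def2-TZVP//B3LYP-D3(BJ)/def2-SVP in the gas phase lies 0.1 kcal/mol over the calculated value and counts as a hit. Over the whole step the calculation has a 9.9 kcal/mol reaction energy in electronic energy between the minima at the two ends of the path at M06-2X/def2-TZVP//B3LYP-D3(BJ)/def2-SVP in the gas phase. The path runs in one stage.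

The new bond is the next question. The product carries a C1-C7 distance of 1.61 Å at the product end of the path. The optimised transition state carries a C1-C7 distance of 2.24 Å at the transition state. The forecast of 2.15 Å for C1-C7 is 0.09 Å shorter than the calculated value and counts as a hit.

For charges and bond orders, the bond orders are of Wiberg's kind, in the IAO basis and the charges are IAO charges, at B3LYP-D3(BJ)/def2-SVP. At one end of the new bond the calculation places -0.08 e on C7 at the reactant end of the path and -0.07 e on C7 at the transition state. The other end has 0.24 e on C1 at the reactant end of the path and 0.27 e on C1 at the transition state.

How far have the bonds come at the saddle point? The new bond has a bond order of 0.42 for C1-C7, and C1-C7 has made 44% of its change in bond order. The three bonds of the old chain show a bond order of 1.26 for C2-C7, a bond order of 1.48 for C2-C8 and a bond order of 1.26 for C1-C8. The blind forecast that the transition state would be late does not hold: this is a central transition state.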